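Start with what hangs on the reacting atoms. Here is the first molecule, `CC(C)/[CH:9]=[S+:8]/[O-:7]`. C9 carries an isopropyl group and one hydrogen, and a double bond joins it to S8. S8 bears a formal plus charge and holds O7, which bears a formal minus charge. That gives you a chain of three atoms, C9, S8 and O7, with carbon at one end and oxygen at the other. Now the second molecule, `CC(=O)[C:6](C)=[CH2:5]`. C5 is a bare methylene end. C6, its neighbour across the double bond, carries a methyl group and an acetyl group.

What do you have at the end of the step? Here is the product, `CC(=O)[C@:6]1(C)[C@@H:9](C(C)C)[S:8][O:7][CH2:5]1`. Walk round its ring and you meet C5, C6, C9, S8 and O7, then C5 again: a ring of five atoms as drawn. Which ends have met? C9 is now bonded to C6, and O7 to C5. Two bonds form, C9-C6 and O7-C5, in the same step. C9-S8 drops to a single bond, and so does C6-C5. What about the formal charges? They are gone: S8 and O7 are neutral in the product, each with two ring bonds.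

Look at C6 now. It has four carbon neighbours: C5, C9, the methyl carbon and the acetyl carbon. The new bond C9-C6 joins the carbon with the isopropyl group to the carbon with the methyl and acetyl groups, and the methylene end takes the oxygen. The acetyl group stays as drawn, with its carbon-oxygen double bond outside the ring. C6 and C9 are both stereocentres in the product as drawn.

And the transition state? There the reacting atoms form a ring of five atoms, and the calculation has it exo, with the acetyl carbonyl group s-trans to the reacting double bond C6-C5. How high is the barrier to reach it?

No structure was relaxed in a solvent: each number there rests on single points at the gas-phase geometries and is set against the gas phase; energies are electronic, at B3LYP-D3(BJ)/def2-SVP, the barrier counted from the complex of the two partners; 0.5 kcal/mol or less counts as about the same. The calculation finds a barrier of 15.9 kcal/mol in the gas phase. Acetonitrile raises the barrier by 0.4 kcal/mol in the conductor-like model and lowers it by 0.3 kcal/mol in SMD: both count as about the same as in the gas phase. Toluene raises the barrier by 0.2 kcal/mol in the conductor-like model and lowers it by 0.2 kcal/mol in SMD: both count as about the same as in the gas phase. Between the two solvents in the conductor-like model the barrier differs by 0.2 kcal/mol, which counts as about the same. Charges are IAO charges. The labelled atoms are the five of the ring as drawn, C5, C6, O7, S8 and C9: C9-C6 and O7-C5 form, C9-S8 and C6-C5 drop to single bonds, and S8-O7 is drawn single on both sides. At the transition state the labelled atoms bear 0.55 e less charge, signs aside, than at the reactant end of the path. Take 100 steps computed alike whose labelled atoms bear over 0.10 e less charge, signs aside, at the transition state: acetonitrile in the conductor-like model lowers the barrier in 31 of them, leaves it about the same in 35 and raises it in 34; this step is among the 35 with about the same barrier; in SMD acetonitrile leaves this step's barrier about the same. A basis as small as def2-SVP describes oxidised sulfur poorly. B3LYP-D3(BJ)/def2-SVP puts this step's gas-phase barrier too low: on the same geometries ωB97M-V/def2-TZVP gives 24.3 kcal/mol.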